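On the tetrazole `C[c:3]1[n:5][n:6][n:8](-c2cccc(C(=O)N(C)C)c2)[n:9]1`, a methyl group sits on the ring carbon C3 and a benzene ring sits on the ring nitrogen N8. That benzene ring carries a dimethylamide group meta to N8. The whole step as drawn, with labels on the reacting atoms, is `CN(C)C(=O)c1cccc(-[n:8]2[n:6][n:5][c:3](C)[n:9]2)c1>>CN(C)C(=O)c1cccc([N-:8][N+:9]#[C:3]C)c1.[N:5]#[N:6]`. The step drawn here, read from left to right, is a loss of dinitrogen from a 2-substituted tetrazole to a nitrile imine.

The five-membered ring of the tetrazole runs through N8, N6, N5, C3 and N9, and closes from N9 back to N8. N5, N6 and N9 carry no substituent. C3 has the ring neighbours N5 and N9, and N8 has the ring neighbours N6 and N9, so N9 stands between the carbon and the nitrogen that bears the benzene ring. Two bonds break: C3-N5 and N8-N6. N5 and N6, already bonded to each other in the ring, make up the dinitrogen `N#N`, drawn with a triple bond between them. The other product is `C[C:3]#[N+:9][N-:8]c1cccc(C(=O)N(C)C)c1`, an open chain that runs from the benzene ring through N8 and N9 to C3 and its methyl group. C3-N9 is drawn as a triple bond in this product, N9 carries a formal positive charge and N8 carries a formal negative charge.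

The structures are the gas-phase ones throughout, and a solvent model is laid on them in single-point calculations; every barrier here is an electronic energy at B3LYP-D3(BJ)/def2-SVP; each barrier stands above the reactant at its lowest located minimum. In the gas phase this step's barrier is 38.9 kcal/mol; in a conductor-like polarizable continuum model of toluene it is 39.4 kcal/mol: the change of medium shifts the barrier by +0.5 kcal/mol. Among the steps counted for the class, 274 in all, a median shift of +1.7 kcal/mol is found, and a span of +0.6 kcal/mol to +2.0 kcal/mol for eight of ten; this step belongs to those counted and lies below that span. Where a further step of this class comes in, the estimate of the barrier in the conductor-like model of toluene is the value in the gas phase plus 1.7 kcal/mol, plus or minus 1.1 kcal/mol (so far does the span reach from its median); the margin tells how well the one medium's barrier can stand in for the other's, nothing on the continuum model's accuracy; with 1.1 kcal/mol of margin on 1.7 kcal/mol, eight cases of ten share the sign of the shift, while its size runs from +0.6 kcal/mol to +2.0 kcal/mol. Carried out on this step, the rule gives 38.9 kcal/mol plus 1.7 kcal/mol, that is 40.6 kcal/mol, beside 39.4 kcal/mol computed in the conductor-like model of toluene, a distance of 1.2 kcal/mol, outside the margin; had nothing been added, only 0.5 kcal/mol would lie between the two: this step is served better without the rule.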